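Question: how high is the barrier, and what does the transition state look like, when `CNNC(C)C` gives up dihydrogen to leave `C/N=[NH+]/[C-](C)C`?

The forecaster could see the drawn structures, the bonds that change, the level and the medium. It could see no energy, no length and no bond order from the calculation. The labelled reaction is `C[NH:1][NH:2][CH:6](C)C>>C/[N:1]=[NH+:2]/[C-:6](C)C.[H][H]`. As drawn, H1 sits on N1 and H6 sits on C6, and N2 stands between these two heavy atoms. The H6-H1 bond forms, the C6-H6 bond breaks and the N1-H1 bond breaks. The product carries a formal positive charge on N2 and a formal negative charge on C6, while the starting hydrazine is drawn without formal charges.

From these structures alone the forecaster reasoned that a charge-separated product made from a neutral saturated molecule should cost much energy. It reasoned that the gas phase would offer such a species no help. The forecaster argued that two strong bonds to hydrogen would have to be partly broken while the bond between the two hydrogens was still weak, so the barrier was expected to be very high. The forecaster also thought that the cyclic arrangement needed to bring H1 and H6 within reach would add to the cost. For the position of the saddle point the forecaster inferred from the expected energy cost that the transition state should be late. On the lengths, the forecaster judged the bond from carbon to hydrogen to be the stronger and less polar of the two breaking bonds, and it reasoned that this bond should be stretched considerably. The forecaster pictured the hydrogen on nitrogen as the more acidic one, so that bond was expected to be stretched somewhat less.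

Now to the calculation, beginning with geometry. In the optimised reactant the carbon end starts with C6-H6 at 1.12 Å at the reactant end of the path, and the saddle point has C6-H6 at 1.73 Å at the transition state. The forecast of 1.52 Å for C6-H6 was 0.21 Å too short. The nitrogen end starts with N1-H1 at 1.03 Å at the reactant end of the path, and the saddle point shows N1-H1 at 1.48 Å at the transition state. On this second length, the forecast of 1.38 Å for N1-H1 was 0.10 Å too short, which counts as a hit. Between the two hydrogens the computed structure has H6-H1 at 0.96 Å, to be set beside H6-H1 at 0.77 Å at the product end of the path. The saddle point is identified by a single imaginary frequency of 1060i cm-1.

The next question is how far the bonds have changed there. A word on definitions: the bond orders are of Wiberg's kind, in the IAO basis and the charges are IAO charges, at B3LYP-D3(BJ)/def2-SVP. At the carbon end, C6-H6 has covered 66% of the way to its product bond order at the transition state. At the nitrogen end, N1-H1 has covered 59% of the way to its product bond order, and for the new bond H6-H1 has covered 56% of the way to its product bond order. Over all of them, the three forming and breaking bonds have made 60% of their change in bond order on average. The measure of how evenly they change is a synchronicity of 0.95 at the transition state, and the path has a single stage. As to where the saddle point lies, the blind forecast that the transition state would be late holds: the saddle point is late.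

The charges on the two hydrogens can be followed as well. The calculation starts with H6 with a charge of 0.08 e at the reactant end of the path and arrives at H6 with a charge of -0.11 e at the transition state. Its partner starts as H1 with a charge of 0.21 e at the reactant end of the path and becomes H1 with a charge of 0.05 e at the transition state.

What remains is the energy. The convention is this: unless something else is named, an energy here is an electronic energy at ωB97M-V/def2-TZVP on geometries from B3LYP-D3(BJ)/def2-SVP in the gas phase, and a barrier is counted from the minimum at the reactant end of the path. The two ends of the path are separated by a reaction energy of 45.6 kcal/mol in electronic energy between the minima at the two ends of the path at ωB97M-V/def2-TZVP//B3LYP-D3(BJ)/def2-SVP in the gas phase. The answer to the question of height is a 65.2 kcal/mol barrier in electronic energy above the minimum at the reactant end of the path at ωB97M-V/def2-TZVP//B3LYP-D3(BJ)/def2-SVP in the gas phase. The blind forecast of 78.0 kcal/mol for the barrier in electronic energy above the minimum at the reactant end of the path at ωB97M-V/def2-TZVP//B3LYP-D3(BJ)/def2-SVP in the gas phase was 12.8 kcal/mol too high.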